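The forecaster saw two drawn molecules, the list of bonds that change, and the method by which the energy would be obtained; it saw no length, no bond order and no energy. The reaction is `C=C[C:7]#[N+:8][O-:9].O=C1CCC[CH:2]=[C:3]1Cl>>C=C[C:7]1=[N:8][O:9][C@H:2]2CCCC(=O)[C@@:3]12Cl`. In naming the two molecules, partner A is `C=C[C:7]#[N+:8][O-:9]`, which bears C7, N8 and O9, and partner B is `O=C1CCC[CH:2]=[C:3]1Cl`, which bears C2 and C3. In partner A a vinyl group sits on C7, and C7, N8 and O9 stand in a row, with a formal positive charge on N8 and a formal negative charge on O9. Partner B is a six-membered ring that holds a ketone, and C3 carries the chlorine atom and stands next to the carbonyl carbon, while C2 carries one hydrogen. As drawn, C7-C3 forms and O9-C2 forms, so a new five-membered ring is fused to the six-membered one. In the drawn structures C7-N8 drops to a double bond and C3-C2 drops to a single bond. In the product C3 bears four substituents other than hydrogen.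

The forecaster reasoned that the filled orbital of partner A would interact chiefly with the empty orbital of partner B. The forecaster argued, mistakenly, that this interaction should direct the carbon end of partner A toward C2, and that the orientation as drawn would therefore run against the electronic preference; in fact the filled orbital of a nitrile oxide is largest on oxygen, so this interaction directs O9 toward C2, as drawn. It reasoned further that the quaternary centre at C3 and the chlorine atom beside the new carbon-carbon bond should raise the barrier over that of a plain addition of this type. For the geometry, the forecaster thought that the carbon end of partner A would be the more reactive terminus and that the oxygen end would trail. The carbon-carbon distance was expected to be the shorter of the two, although the forecaster assumed that the substitution at C3 would stretch it somewhat. The forecaster judged that the release of energy would be large and that the bond orders of the new bonds would stay under the midpoint, so it expected an early transition state.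

In the optimised saddle point the reacting atoms form a ring of five atoms, and its carbon-carbon contact appears as C7-C3 at 2.21 Å at the transition state. The forecast of 2.22 Å for C7-C3 is 0.01 Å longer than the calculated value and counts as a hit. The carbon-oxygen contact of the same structure has O9-C2 at 2.15 Å. For this second distance, the forecast of 2.42 Å for O9-C2 is 0.27 Å longer than the calculated value. The guess that the carbon-carbon distance would be the shorter of the two does not hold. For reference, the finished ring shows C7-C3 at 1.52 Å at the product end of the path and O9-C2 at 1.45 Å.

How far has the bonding come at these distances? A convention comes with the answer: the charges are IAO charges and the bond orders are of Wiberg's kind, in the IAO basis, at B3LYP-D3(BJ)/def2-SVP. On that footing, the bond order of C7-C3 at the transition state, 0.29, and that of O9-C2, 0.29, are about the same. Measured against the whole change, the two forming bonds have made 31% of their change in bond order on average at the transition state. As to the position of the saddle point along the path, the blind forecast that the transition state would be early holds: this is an early transition state.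

What remains is the height of the saddle point. For everything in energy units, energies are given in electronic energy at ωB97M-V/def2-TZVP//B3LYP-D3(BJ)/def2-SVP in the gas phase, unless something else is named, and a barrier is counted from the separated molecules. The geometry level itself yields a barrier in electronic energy above the separated molecules at B3LYP-D3(BJ)/def2-SVP in the gas phase that comes to 6.3 kcal/mol, and the 22.4 kcal/mol of electronic energy to distort partner A, the 6.7 kcal/mol of electronic energy to distort partner B and the electronic interaction energy of -22.8 kcal/mol between them add up to the barrier of 6.3 kcal/mol in electronic energy above the separated molecules at B3LYP-D3(BJ)/def2-SVP in the gas phase. The whole reaction comes with a -45.8 kcal/mol reaction energy in electronic energy between the separate, relaxed molecules of the two sides at ωB97M-V/def2-TZVP//B3LYP-D3(BJ)/def2-SVP in the gas phase. The single-point refinement on the same geometry leads to a barrier in electronic energy above the separated molecules at ωB97M-V/def2-TZVP//B3LYP-D3(BJ)/def2-SVP in the gas phase that comes to 10.7 kcal/mol. The blind forecast of 16.5 kcal/mol for the barrier in electronic energy above the separated molecules at ωB97M-V/def2-TZVP//B3LYP-D3(BJ)/def2-SVP in the gas phase lies 5.8 kcal/mol over the calculated value.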